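`C/[N:5]=[C:9](\C(F)(F)F)[O:6][c:8]1ccc([N+](=O)[O-])cc1>>C[N:5]([C:9](C(F)(F)F)=[O:6])[c:8]1ccc([N+](=O)[O-])cc1`

`CCOc1cc[c:8]([O:6]/[C:9](C(F)(F)F)=[N:5]/C)cc1>>CCOc1cc[c:8]([N:5](C)[C:9](C(F)(F)F)=[O:6])cc1`

Read from left to right, both reactions drawn here are of one class: each is a Chapman rearrangement.

The single change between the two structures is one substituent on the benzene ring: the nitro member carries a nitro group at the position where the ethoxy member carries an ethoxy group. That group stands para to C8, the ring carbon bonded to O6 in each reactant. It lies further off from the reacting atoms: the ring carbon that bears it is neither a reacting atom nor a neighbour of one. Each reactant is an aryl imidate. O6 links C8 to C9; C9 also bears a trifluoromethyl group and is double-bonded to N5, and N5 bears a methyl group. The reacting atoms make up the chain C8, O6, C9, N5, with C8 and N5 at its two ends. In both members the aryl group migrates from oxygen to nitrogen: C8-N5 forms and C8-O6 breaks. In the same step, C9-N5 drops to a single bond and O6-C9 rises to a double bond. Each product is a tertiary amide. Its N5 bears the methyl group, the aryl ring through C8, and C9, which now holds O6 as a carbonyl oxygen and keeps the trifluoromethyl group. The nitro member gives the para-nitrophenyl amide, and the ethoxy member gives the para-ethoxyphenyl amide.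

No lower barrier is named where the two lie within 1.0 kcal/mol; every barrier below is an electronic energy at B3LYP-D3(BJ)/def2-SVP; each structure is the one optimised in the gas phase, and the solvent model is laid on it by a single point; a barrier means, for both members, the height above the reactant at its lowest located minimum. The nitro member comes to a barrier of 40.5 kcal/mol in the gas phase, the ethoxy member to one of 45.8 kcal/mol: the nitro member has the lower one, by 5.3 kcal/mol. In a conductor-like polarizable continuum model of toluene the barrier is 38.4 kcal/mol for the nitro member and 44.8 kcal/mol for the ethoxy member: the nitro member has the lower one, by 6.4 kcal/mol. Between the gas phase and the conductor-like model of toluene the two barriers move by -2.1 kcal/mol (the nitro member) and -1.0 kcal/mol (the ethoxy member); the gap between the two, counted as the ethoxy member's barrier less the nitro member's, changes from +5.3 kcal/mol to +6.4 kcal/mol, by 1.1 kcal/mol. For the 178 pairs counted in this class, which 132 reactions make up, barriers move by 1.1 kcal/mol in the median, gaps by 0.4 kcal/mol, each taken without its sign; in eight of ten pairs the gap moves by 0.8 kcal/mol at most; counted over the 99 pairs whose gap is called in the gas phase: the same order in the conductor-like model of toluene in 85, the other order in none, too close to call in 14; this pair is one of those counted. When a further pair of the class is taken up, carry the gap over from the gas phase to the conductor-like model of toluene unchanged and allow 0.8 kcal/mol, which covers eight cases of ten; against a gap's 0.4 kcal/mol, a barrier's own median move is 1.1 kcal/mol: twice as much or more; the 0.8 kcal/mol comes from the spread of the gaps' moves and holds nothing of the error of the continuum model. For this pair the gap's move is 1.1 kcal/mol: beyond the 0.8 kcal/mol of eight in ten; the pair's order holds: the nitro member has the lower barrier in the gas phase and in the conductor-like model of toluene.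

How often such an estimate holds was counted on some computed cases of the class; for further cases it may hold less often.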